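Look at the two molecules on the board and start with what sits on the atoms that will react. In `c1ccc([C:7]#[N+:9][S-:1])cc1`, a phenyl ring is attached to C7. C7 is triply bonded to N9, which bears the formal positive charge, and N9 carries a bare S1 with the formal negative charge. So you have a chain of three atoms running from C7 through N9 to S1. Now the partner, `c1coc(C[C:5]#[CH:6])n1`. Here C5 and C6 share a triple bond. C6 bears a hydrogen and nothing else, while C5 bears a methylene group, and that methylene group leads on to an oxazole ring.

What can these two molecules do? C7 and S1 can each take one carbon of the triple bond, and a five-membered ring then closes, with sulfur and nitrogen side by side in it. You can see at once that this can happen in two ways. Here is the first way, the substituted carbon at sulfur path: `c1ccc([C:7]#[N+:9][S-:1])cc1.c1coc(C[C:5]#[CH:6])n1>>c1ccc(-[c:7]2[n:9][s:1][c:5](Cc3ncco3)[cH:6]2)cc1`. C7-C6 forms and S1-C5 forms, and the carbon with the oxazole arm ends up bonded to sulfur. Here is the other, the substituted carbon at carbon path: `c1ccc([C:7]#[N+:9][S-:1])cc1.c1coc(C[C:5]#[CH:6])n1>>c1ccc(-[c:7]2[n:9][s:1][cH:6][c:5]2Cc2ncco2)cc1`. C7-C5 forms and S1-C6 forms, and the carbon with the oxazole arm ends up bonded to the phenyl-bearing carbon. Each path makes two new bonds, and the atoms they start from are identical.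

Which pairing would you pick from the drawing alone? The forecaster reasoned that S1 would be the soft, electron-rich terminus of the chain. It reasoned that the oxazolylmethyl group would be a weak donor and, probably mistakenly, that C6 would be the more electrophilic alkyne carbon; a donor on C5 usually makes C6 the more nucleophilic one. The forecaster judged that the best orbital match would pair S1 with C5 and C7 with C6. The forecaster pictured C7 approaching C5 on the other path, and it expected the phenyl ring and the oxazole arm to come into close contact there. The forecaster expected that the substituted carbon at sulfur path would have the lower barrier.

Now to the calculation: energies are given in electronic energy at ωB97M-V/def2-TZVP//B3LYP-D3(BJ)/def2-SVP in the gas phase and a barrier is counted from the separated molecules, unless something else is named. Take the two barriers. The blind forecast that the substituted carbon at sulfur path would have the lower barrier does not hold: the barrier in electronic energy above the separated molecules at ωB97M-V/def2-TZVP//B3LYP-D3(BJ)/def2-SVP in the gas phase on the substituted carbon at carbon path, 9.9 kcal/mol, and that on the substituted carbon at sulfur path, 10.7 kcal/mol, are about the same. How far apart are they, then? The barrier in electronic energy above the separated molecules at ωB97M-V/def2-TZVP//B3LYP-D3(BJ)/def2-SVP in the gas phase of the substituted carbon at sulfur path and that of the substituted carbon at carbon path lie 0.8 kcal/mol apart, which counts as about the same. Where does that leave the two paths? The substituted carbon at carbon path and the substituted carbon at sulfur path lie too close to name a winner.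

What do the two saddle points look like? By bond order is meant the Wiberg bond order in the IAO basis, by charge the IAO charge, at B3LYP-D3(BJ)/def2-SVP. Take the substituted carbon at sulfur path: C7-C6 stands at 20% of its change in bond order at the transition state of the substituted carbon at sulfur path, and S1-C5 stands at 17% of its change in bond order. Turn to the substituted carbon at carbon path: C7-C5 stands at 19% of its change in bond order at the transition state of the substituted carbon at carbon path, and S1-C6 stands at 21% of its change in bond order. How do the two new bonds of that path stand against each other? S1-C6 and C7-C5 are about equally far along at the transition state of the substituted carbon at carbon path. And where along the way does each saddle point sit? The transition state is early in both paths.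

Next, the charges on the reacting atoms. Begin with the carbon that bears the phenyl ring: the charge on C7 at the transition state of the substituted carbon at carbon path, 0.11 e, and that at the transition state of the substituted carbon at sulfur path, 0.12 e, are about the same. Then the sulfur atom: the charge on S1 at the transition state of the substituted carbon at carbon path, 0.04 e, is more positive than that at the transition state of the substituted carbon at sulfur path, 0.01 e. For the alkyne carbons, you read C6 with a charge of -0.26 e at the transition state of the substituted carbon at sulfur path and C5 with a charge of -0.01 e. Beside them, set C6 with a charge of -0.20 e at the transition state of the substituted carbon at carbon path and C5 with a charge of -0.08 e.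

What about the two products, each with its five-membered ring, `c1ccc(-c2cc(Cc3ncco3)sn2)cc1` and `c1ccc(-c2nscc2Cc2ncco2)cc1`? The reaction energy in electronic energy between the separate, relaxed molecules of the two sides at ωB97M-V/def2-TZVP//B3LYP-D3(BJ)/def2-SVP in the gas phase on the substituted carbon at carbon path, -87.0 kcal/mol, and that on the substituted carbon at sulfur path, -87.1 kcal/mol, are about the same. One last look at the barriers: the barrier in electronic energy above the separated molecules at B3LYP-D3(BJ)/def2-SVP in the gas phase on the substituted carbon at carbon path, 5.9 kcal/mol, and that on the substituted carbon at sulfur path, 6.7 kcal/mol, are about the same.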